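Read from `CC/[CH:5]=[N+:9](/C)[O-:4].C[C:3]#[C:8]C(F)(F)F>>CC[C@@H:5]1[N:9](C)[O:4][C:8](C(F)(F)F)=[C:3]1C`, two bonds have to be made: C5-C3 forms and O4-C8 forms. No bond has to break outright, but C5-N9 drops to a single bond and C3-C8 drops to a double bond. C5 carries the ethyl group, and C3 carries the methyl group. C8 carries the trifluoromethyl group, and N9 keeps its methyl group. The product as drawn holds a ring of five atoms: C5, C3, C8, O4 and N9.

The step drawn here, read from left to right, is a 1,3-dipolar cycloaddition of a nitrone to an alkyne.

The saddle point and the minima on both sides were optimised at B3LYP-D3(BJ)/def2-SVP, and every other level here is a single point on those geometries. Three questions are open. How high does the saddle point lie above the separated molecules? What does each of the other levels give for that barrier and for the reaction energy? In which direction, and by how much, does each single point differ from the geometry's own level?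

What follows is electronic energy at B3LYP-D3(BJ)/def2-SVP in the gas phase, with each barrier counted from the separated molecules, wherever nothing else is named. The step carries a barrier that comes to 8.3 kcal/mol above the separated molecules, in electronic energy at B3LYP-D3(BJ)/def2-SVP in the gas phase. The single points open with a barrier that comes to 16.5 kcal/mol above the separated molecules, in electronic energy at B3LYP/def2-SVP//B3LYP-D3(BJ)/def2-SVP in the gas phase. Beside it stands a barrier that comes to 7.6 kcal/mol above the separated molecules, in electronic energy at B3LYP-D3(BJ)/6-31G(d)//B3LYP-D3(BJ)/def2-SVP in the gas phase. A further single point yields a barrier that comes to 9.5 kcal/mol above the separated molecules, in electronic energy at M06-2X/6-31G(d)//B3LYP-D3(BJ)/def2-SVP in the gas phase. Then comes a barrier that comes to 7.1 kcal/mol above the separated molecules, in electronic energy at PBE0-D3(BJ)/def2-SVP//B3LYP-D3(BJ)/def2-SVP in the gas phase. The series closes with a barrier that comes to 11.5 kcal/mol above the separated molecules, in electronic energy at PBE0-D3(BJ)/def2-TZVP//B3LYP-D3(BJ)/def2-SVP in the gas phase.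

Now the other end of the step, the ring in which C5-C3 and O4-C8 are in place. What do the same levels give for it? The calculation starts from a reaction energy of -48.2 kcal/mol between the separate, relaxed molecules of the two sides, in electronic energy at B3LYP-D3(BJ)/def2-SVP in the gas phase. The first single point has a reaction energy of -40.3 kcal/mol between the separate, relaxed molecules of the two sides, in electronic energy at B3LYP/def2-SVP//B3LYP-D3(BJ)/def2-SVP in the gas phase. The second has a reaction energy of -49.9 kcal/mol between the separate, relaxed molecules of the two sides, in electronic energy at B3LYP-D3(BJ)/6-31G(d)//B3LYP-D3(BJ)/def2-SVP in the gas phase. The third has a reaction energy of -54.7 kcal/mol between the separate, relaxed molecules of the two sides, in electronic energy at M06-2X/6-31G(d)//B3LYP-D3(BJ)/def2-SVP in the gas phase. The fourth has a reaction energy of -55.3 kcal/mol between the separate, relaxed molecules of the two sides, in electronic energy at PBE0-D3(BJ)/def2-SVP//B3LYP-D3(BJ)/def2-SVP in the gas phase. The fifth has a reaction energy of -49.1 kcal/mol between the separate, relaxed molecules of the two sides, in electronic energy at PBE0-D3(BJ)/def2-TZVP//B3LYP-D3(BJ)/def2-SVP in the gas phase.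

Back at the saddle point, the barriers can be set against the geometry's own level, in the same order of levels. For the first single point, going from B3LYP-D3(BJ)/def2-SVP to B3LYP/def2-SVP//B3LYP-D3(BJ)/def2-SVP, in electronic energy in the gas phase, raises the barrier, counted from the separated molecules, by 8.2 kcal/mol. For the second, going from B3LYP-D3(BJ)/def2-SVP to B3LYP-D3(BJ)/6-31G(d)//B3LYP-D3(BJ)/def2-SVP, in electronic energy in the gas phase, moves the barrier, counted from the separated molecules, by 0.7 kcal/mol: the two values count as about the same. For the third, going from B3LYP-D3(BJ)/def2-SVP to M06-2X/6-31G(d)//B3LYP-D3(BJ)/def2-SVP, in electronic energy in the gas phase, raises the barrier, counted from the separated molecules, by 1.2 kcal/mol. For the fourth, going from B3LYP-D3(BJ)/def2-SVP to PBE0-D3(BJ)/def2-SVP//B3LYP-D3(BJ)/def2-SVP, in electronic energy in the gas phase, lowers the barrier, counted from the separated molecules, by 1.2 kcal/mol. For the fifth, going from B3LYP-D3(BJ)/def2-SVP to PBE0-D3(BJ)/def2-TZVP//B3LYP-D3(BJ)/def2-SVP, in electronic energy in the gas phase, raises the barrier, counted from the separated molecules, by 3.2 kcal/mol.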